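Here is today's case, so look at it with me: `C/[N+:4]([CH2-:2])=[CH:9]\C#N.CC(=O)[C:7]#[CH:6]>>CC(=O)[C:7]1=[CH:6][CH2:2][N:4](C)[C@@H:9]1C#N`. Two bonds have to be made, C9-C7 and C2-C6, and no bond has to be broken. The third change you can read off the drawing is at C7-C6, a triple bond in the reactant and a double bond in the product.

Which atoms carry these changes? Start with the nitrogen partner. N4 bears a formal plus charge and a methyl group. It is bonded to C2, a methylene end with a formal minus charge, and by a double bond to C9, which carries one hydrogen and the cyano group. So C2 and C9 are the two ends of a three-atom chain, with N4 in the middle.

What about the other partner? The alkyne has two carbons in its triple bond: C6 is the terminal one, with a hydrogen on it, and C7 carries the acetyl group.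

Which end goes where? Read the product. C9 is joined to C7, and C2 is joined to C6. The carbon with the cyano group therefore stands next to the carbon with the acetyl group, and the methylene end is bonded to the former terminal alkyne carbon.

Now count the ring: C7, C6, C2, N4 and C9 make five atoms, and the ring holds one carbon-carbon double bond, between C7 and C6. N4 is a neutral ring nitrogen with three single bonds, its methyl group still on it. The product as drawn bears no formal charges, and C9 is a stereocentre, with its hydrogen, its cyano group, N4 and C7 around it.

How high is the barrier for this step?

Each number in a solvent rests on single points at the gas-phase geometries, in electronic energy at B3LYP-D3(BJ)/def2-SVP, and is set against the gas phase; the barrier is counted from the complex of the two partners; up to 0.5 kcal/mol counts as about the same. The calculation finds a barrier of 1.7 kcal/mol in the gas phase for this step. For acetonitrile, the conductor-like model lowers the barrier by 0.1 kcal/mol; SMD lowers it by 0.1 kcal/mol: both count as about the same as in the gas phase. For toluene, the conductor-like model lowers the barrier by 0.1 kcal/mol; SMD lowers it by 0.1 kcal/mol: both count as about the same as in the gas phase. In the conductor-like model the barrier comes out about the same in acetonitrile and in toluene: 0.0 kcal/mol apart. By charge is meant the IAO charge. The labelled atoms are C2, the methylene end; N4, the nitrogen; C9, the carbon with the cyano group; and C6 and C7, the two carbons of the triple bond: C9-C7 and C2-C6 form, and C7-C6 goes from a triple bond to a double bond. At the transition state the labelled atoms bear about as much charge, signs aside, as at the reactant end of the path. In every 100 steps computed alike whose labelled atoms bear about as much charge, signs aside, at the transition state, acetonitrile in the conductor-like model lowers the barrier in 51, raises it in 16 and leaves it about the same in 33: this step belongs to the 33 with about the same barrier; in SMD acetonitrile leaves this step's barrier about the same.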